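The two reactions are `N#CC/[CH:5]=[CH:3]/[CH2:8][B:6](Cl)Cl>>N#CC[C@H:5]([CH:3]=[CH2:8])[B:6](Cl)Cl`, the cyanomethyl member, and `COc1cccc(/[CH:5]=[CH:3]/[CH2:8][B:6](Cl)Cl)c1>>COc1cccc([C@@H:5]([CH:3]=[CH2:8])[B:6](Cl)Cl)c1`, the 3-methoxyphenyl member. As drawn, from left to right, either reaction is a 1,3-borotropic shift of an allylboron compound.

The single change between the two structures is the group on C5: a cyanomethyl group in the cyanomethyl member, a 3-methoxyphenyl group in the 3-methoxyphenyl member. The reacting atoms are common to both. Each reactant is an allylic dichloroborane: B6 carries two chlorine atoms and is bonded to the methylene carbon C8, C8 is bonded to C3, and C3 is joined to C5 by a trans double bond. In both reactions B6-C5 forms and B6-C8 breaks, while C3-C5 drops to a single bond and C8-C3 rises to a double bond. The varied group stands directly on C5, an atom that gains a bond to boron. In the cyanomethyl member a methylene links C5 to the cyano group, whose carbon lies two bonds from C5. In the 3-methoxyphenyl member a ring carbon is bonded to C5, and the methoxy group stands meta to that carbon. In each product C5 is a stereocentre, drawn as one enantiomer, bearing hydrogen, the varied group, B6 and a vinyl unit whose terminal methylene is C8. B6 keeps both chlorine atoms.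

The barriers are given in electronic energy, in the gas phase; which barrier is the lower is said only for gaps over 1.0 kcal/mol; the two barriers have the same kind of zero: the reactant at its lowest located minimum; each structure is the one optimised at B3LYP-D3(BJ)/def2-SVP, whatever the level of its energy. The barriers at B3LYP/def2-SVP are 27.1 kcal/mol for the cyanomethyl member and 28.4 kcal/mol for the 3-methoxyphenyl member: the two lie 1.3 kcal/mol apart, and the cyanomethyl member has the lower barrier. At B3LYP-D3(BJ)/def2-SVP the calculation gives 24.7 kcal/mol for the cyanomethyl member and 25.6 kcal/mol for the 3-methoxyphenyl member: 0.9 kcal/mol apart, and so too close to call. The change from B3LYP/def2-SVP to B3LYP-D3(BJ)/def2-SVP moves the cyanomethyl member's barrier by -2.4 kcal/mol and the 3-methoxyphenyl member's by -2.8 kcal/mol; with its sign, as the 3-methoxyphenyl member's barrier less the cyanomethyl member's, the gap reads +1.3 kcal/mol and then +0.9 kcal/mol: a move of 0.4 kcal/mol. Across 130 counted pairs of 95 reactions in this class, the median size of a barrier's move is 2.5 kcal/mol, that of a gap's move 0.6 kcal/mol; 1.1 kcal/mol or less is the move of eight gaps in ten; where the gap is called at B3LYP/def2-SVP, in 90 pairs, the order holds at B3LYP-D3(BJ)/def2-SVP in 83, turns in none and is too close to call in 7; this pair is one of those counted. With a further pair of the class in view, take the gap at B3LYP/def2-SVP as the estimate of the gap at B3LYP-D3(BJ)/def2-SVP, usually to within 1.1 kcal/mol; against a gap's 0.6 kcal/mol, a barrier's own median move is 2.5 kcal/mol: twice as much or more; none of these numbers says how accurate either level is. Here the gap moves by 0.4 kcal/mol, which is within the allowance of 1.1 kcal/mol; the order of the two is called at B3LYP/def2-SVP and too close to call at B3LYP-D3(BJ)/def2-SVP.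

How often such an estimate holds was counted on some computed cases of the class; for further cases it may hold less often.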